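In `COc1ccc([SiH2:9][CH2:4]/[CH:1]=[CH:6]/C)cc1` the silicon atom Si9 carries two hydrogens and an aryl ring with a methoxy group on the ring carbon opposite silicon. Its fourth bond goes to C4, a methylene carbon. Next to C4 stands C1, a carbon with one hydrogen, and C1 is joined by a trans double bond to C6, which bears one hydrogen and a methyl group. The molecule is a crotylsilane: a chain of three carbons, C4, C1 and C6, hangs on silicon by its methylene end, and the methyl group sits at the other end of that chain. Silicon moves from one end of this chain to the other: the Si9-C4 bond breaks and the new Si9-C6 bond forms, C4-C1 rises to a double bond, and C1-C6 drops to a single bond. In the product `COc1ccc([SiH2:9][C@H:6](C)[CH:1]=[CH2:4])cc1`, C6 is a stereocentre bearing silicon, the methyl group, one hydrogen and C1, and C4 is a terminal methylene carbon. We have computed 33 reactions of this reaction's class ourselves and counted them into a card (a summary in numbers, counted over reactions of one class); as drawn, each of them is a 1,3-silyl shift of an allylsilane; these reactions all start from an (E)- or (Z)-3-substituted allylsilane with three hydrogens on silicon, an (E)-3-substituted allyldimethylsilane, or an (E)-crotylsilane with two hydrogens and an aryl or tert-butyl group on silicon. A barrier counts from the minimum at the reactant end of the path; all energies are electronic, at ωB97M-V/def2-TZVP//B3LYP-D3(BJ)/def2-SVP in the gas phase. With 47.1 kcal/mol as their median, eight of ten of the card's barriers fall between 45.4 kcal/mol and 49.9 kcal/mol. On its own members, one left out at a time, the card's estimate errs by 1.8 kcal/mol on the mean and stays within two kcal/mol for 76% of them. Estimated from the other members alone, this reaction's barrier is 47.2 kcal/mol. This reaction's barrier from the calculation itself is 45.4 kcal/mol. The range of eight in ten of the card's barriers has this one at its lower edge, within 0.1 kcal/mol of that end. 1.8 kcal/mol too high: so the estimate came out, a miss about as large as the card's mean error of 1.8 kcal/mol. At the saddle point, for Si9-C6 eight of ten of the card's reactions have 2.29 Å to 2.40 Å, the card estimates 2.36 Å, and the calculation gives 2.31 Å; for Si9-C4 eight of ten of the card's reactions have 2.33 Å to 2.49 Å, the card estimates 2.39 Å, and the calculation gives 2.34 Å.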